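In `C/[C:4](=[CH:2]/[C:6](C(F)(F)F)=[O:8])[O:3][C:9](=O)c1cccc(Cl)c1>>C[C:4](/[CH:2]=[C:6](/C(F)(F)F)[O:8][C:9](=O)c1cccc(Cl)c1)=[O:3]`, the bond O8-C9 has to be made and the bond O3-C9 has to be broken, and with them the acyl carbon C9 passes from O3 to O8. The reactant is a single molecule, an ester of meta-chlorobenzoic acid in which the carbonyl carbon C9 carries the chlorinated phenyl ring, its own carbonyl oxygen and O3. O3 is attached to C4, an alkene carbon that also bears a methyl group and stands double-bonded to C2. C2 carries one hydrogen and is joined by a single bond to C6, a ketone carbon that bears the doubly bonded oxygen O8 and a trifluoromethyl group. The chain of O3, C4, C2, C6 and O8 links the two oxygens, and C9 is attached at its O3 end. In the same step, the C2-C4 bond drops to a single bond and the O8-C6 bond drops to a single bond, while the C6-C2 bond rises to a double bond and the C4-O3 bond rises to a double bond. What is new in the product is the ester linkage at O8, on the alkene carbon C6, and a ketone at C4 with O3 as its carbonyl oxygen. As drawn, this reaction is a 1,5-shift of an acyl group between the two oxygens of an enol ester of a 1,3-dicarbonyl compound; a card (the numbers of one class's reactions, counted together) of that class is counted over 35 such reactions that we have computed ourselves; all of them start from an enol formate, acetate or other ester formed at the acetyl group of a 1,3-diketone, or an enol acetate formed at the formyl group of a 3-oxoaldehyde; each holds 14 to 23 non-hydrogen atoms in all. Electronic energies throughout, at ωB97M-V/def2-TZVP//B3LYP-D3(BJ)/def2-SVP in the gas phase; barriers are measured from the minimum at the reactant end of the path. The barriers on the card centre on a median of 14.5 kcal/mol and, for eight of ten, stay between 12.4 kcal/mol and 16.6 kcal/mol. For a member left out, the estimate by the others' median lies 1.1 kcal/mol from its calculated barrier on the mean; it comes within two kcal/mol for 77% of the members. The card's estimate for this reaction, made without it, comes to 14.5 kcal/mol. The calculation on this reaction itself puts the barrier at 17.8 kcal/mol. This reaction's barrier falls over the upper end of the span of eight of ten of the card's barriers. The estimate stands 3.3 kcal/mol too low, which is larger than the 1.1 kcal/mol that the card errs by on the mean. At the saddle point, eight of ten of the card's reactions show O8-C9 at 1.67 Å to 1.78 Å; estimate 1.75 Å, calculation 1.78 Å; eight of ten of the card's reactions show O3-C9 at 1.68 Å to 1.80 Å; estimate 1.76 Å, calculation 1.78 Å.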